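In the reaction `CCOC(=O)/[CH:4]=[S+:3]/[O-:6].FC(F)(F)[C:2]#[CH:9]>>CCOC(=O)[C@@H:4]1[S:3][O:6][C:2](C(F)(F)F)=[CH:9]1`, the ester group sits on C4 beside one hydrogen, and C4 is double-bonded to S3, which carries a positive formal charge and is joined to O6 with its negative formal charge. On the alkyne the trifluoromethyl group stands on C2, and the terminal carbon C9 bears a hydrogen. C4-C9 is a new bond, and O6-C2 is a new bond; with these two bonds a five-membered ring closes, made up of C4, S3, O6, C2 and C9. C4-S3 drops to a single bond, and C9-C2 is drawn triple on the left and double on the right. The step drawn here, read from left to right, is a 1,3-dipolar cycloaddition of a sulfine (a thiocarbonyl oxide) to an alkyne. This sulfine has two forms, and this step starts from the one with the larger group on carbon across from the oxygen; its barrier and reaction energy count from that form alone.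

The saddle point and the minima on both sides were optimised at B3LYP-D3(BJ)/def2-SVP; every other level here enters as a single point on those geometries. In the saddle point the reacting atoms form a ring of five atoms, and the arrangement is s-trans: the carbonyl group on C4, which takes no part in the reaction, has its oxygen on the side of its bond to C4 away from C4-S3. How high does this saddle point lie above the separated molecules? What do the two single points give for it? How far do their figures stand from that of the geometry's own level, and in which direction?

The level is B3LYP-D3(BJ)/def2-SVP in the gas phase, the energies are given in electronic energy and a barrier is counted from the separated molecules, unless something else is named. For the saddle point itself, the calculation gives a barrier of 10.2 kcal/mol in electronic energy above the separated molecules at B3LYP-D3(BJ)/def2-SVP in the gas phase. The first single point yields a barrier of 16.5 kcal/mol in electronic energy above the separated molecules at B3LYP/6-31G(d)//B3LYP-D3(BJ)/def2-SVP in the gas phase. The remaining single point returns a barrier of 20.2 kcal/mol in electronic energy above the separated molecules at M06-2X/def2-TZVP//B3LYP-D3(BJ)/def2-SVP in the gas phase.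

Now the two ends of the step. Between the starting molecules and the ring, the calculation arrives at a reaction energy of -67.3 kcal/mol in electronic energy between the separate, relaxed molecules of the two sides at B3LYP-D3(BJ)/def2-SVP in the gas phase. The first single point yields a reaction energy of -59.2 kcal/mol in electronic energy between the separate, relaxed molecules of the two sides at B3LYP/6-31G(d)//B3LYP-D3(BJ)/def2-SVP in the gas phase. The remaining one returns a reaction energy of -56.4 kcal/mol in electronic energy between the separate, relaxed molecules of the two sides at M06-2X/def2-TZVP//B3LYP-D3(BJ)/def2-SVP in the gas phase.

What separates the barriers, then? For the first single point, with B3LYP-D3(BJ)/def2-SVP as the reference, B3LYP/6-31G(d)//B3LYP-D3(BJ)/def2-SVP gives a barrier, counted from the separated molecules, that is 6.3 kcal/mol higher, in electronic energy in the gas phase. For the remaining one, with B3LYP-D3(BJ)/def2-SVP as the reference, M06-2X/def2-TZVP//B3LYP-D3(BJ)/def2-SVP gives a barrier, counted from the separated molecules, that is 10.0 kcal/mol higher, in electronic energy in the gas phase.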